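`[CH2:1]=[O+:9][O-:6].C[N:7](C)/[CH:3]=[CH:8]/C=O`

C1-C3 and O6-C8 are the two bonds to be made in `[CH2:1]=[O+:9][O-:6].C[N:7](C)/[CH:3]=[CH:8]/C=O>>C[N:7](C)[C@@H:3]1[CH2:1][O:9][O:6][C@H:8]1C=O`. The C1-O9 double bond of the carbonyl oxide drops to a single bond, and so does the C3-C8 double bond of the alkene. The step drawn here, read from left to right, is a 1,3-dipolar cycloaddition of a carbonyl oxide to an alkene.

The carbonyl oxide `[CH2:1]=[O+:9][O-:6]` is a chain of three heavy atoms: the methylene carbon C1, the middle oxygen O9 with the formal positive charge, and the terminal oxygen O6 with the formal negative charge. The alkene `C[N:7](C)/[CH:3]=[CH:8]/C=O` has its double bond between C3 and C8. C3 bears one hydrogen and the dimethylamino group through N7, while C8 bears one hydrogen and the formyl group. N7-C3 is drawn as a single bond on both sides of the arrow, and the two methyl groups on N7 and the formyl group are drawn alike on both sides too. C1 is joined to C3 and O6 to C8, so a ring closes through C1, C3, C8, O6 and O9. O6, bonded to O9 alone in the carbonyl oxide, carries two bonds in the drawn product, one to O9 and one to C8. C1 keeps its two hydrogens as the methylene group of the ring. The drawn product `CN(C)[C@@H]1COO[C@H]1C=O` is a five-membered ring holding two oxygen atoms side by side.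

For the energies, barriers are counted from the complex of the two partners; unless something else is named they are given in electronic energy, in the gas phase, at B3LYP-D3(BJ)/def2-SVP. For the changing bonds, the bond orders are of Wiberg's kind, in the IAO basis and the charges are IAO charges. The transition state of the calculation is endo, with the formyl group s-cis to the C3-C8 double bond.

What are the C1-C3 and O6-C8 distances on the way to the transition state? At 25% of the stretch of the path in which the bonds change the electronic energy at B3LYP-D3(BJ)/def2-SVP in the gas phase is 12.8 kcal/mol above the complex of the two partners, with C1-C3 at 2.49 Å (bond order 0.14), O6-C8 at 2.52 Å (0.08). Where does the transition state lie? The transition state lies at 48% of the stretch of the path in which the bonds change. How far have the bond changes come there? Judged by how far the bond changes have come at the transition state, 31% on average (under 40% early, over 60% late), the transition state is early; the per cent of the stretch says where it lies on the way, which is another measure. How high is the barrier? The calculation gives a 15.4 kcal/mol barrier in electronic energy above the complex of the two partners at B3LYP-D3(BJ)/def2-SVP in the gas phase; the same saddle point carries a 15.7 kcal/mol barrier in electronic energy above the complex of the two partners at ωB97M-V/def2-TZVP//B3LYP-D3(BJ)/def2-SVP in the gas phase. The path has a single stage.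

Then C1-C3 and O6-C8 come up once more. At 75% of the stretch of the path in which the bonds change the electronic energy at B3LYP-D3(BJ)/def2-SVP in the gas phase is 2.6 kcal/mol above the complex of the two partners, with C1-C3 at 1.76 Å (bond order 0.79), O6-C8 at 1.94 Å (0.60). The point at 75% of that stretch is not the path's end: its energy stands 34.8 kcal/mol above the minimum at the product end of the path. The step has a reaction energy of -32.2 kcal/mol in electronic energy between the minima at the two ends of the path at B3LYP-D3(BJ)/def2-SVP in the gas phase. On the same geometries the more reliable ωB97M-V/def2-TZVP gives this step a reaction energy of -42.9 kcal/mol.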